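How high is the barrier for this ring to leave its starting shape? Here is the drawing: `[CH2:6]1[CH2:7][CH2:3][C:1]([CH2:4][CH2:8]1)([c:2]1ccc(cc1)F)[CH2:5]N(C(C1CCN(Cc2ccccc2)CC1)=O)C`. No bond forms or breaks: this is a cyclohexane ring leaving its chair. The moving part is C1-C4-C8-C6-C7-C3, an all-carbon ring, and C1 is its only substituted atom. The C1-C2 bond joins the fluorophenyl ring, and C1-C5 is a methylene link to an amide nitrogen that also bears a methyl group. The amide carbonyl sits on a piperidine ring whose nitrogen carries a benzyl group. The energies and structures stem from a neural network potential named OrbMol v2. C5 on C1 is equatorial and C2 on C1 is axial in the starting chair.

The forecaster began from bare cyclohexane and asked how the two groups on C1 shifted its values. The forecaster mistakenly pictured the fluorophenyl group turning its face away from the two axial hydrogens across the ring (an axial aryl group normally turns its face towards them), and judged this chair probably the better one, with the branched arm on C5 pointing away. In the forecaster's view, twisting the ring splayed those contacts, which destabilised the start a little and pulled both barrier and product down. The forecaster then weighed stiffer torsions around C3 and C4 and near-eclipsing at the crest, but reasoned that a favourable twist-boat position for C1 kept that penalty small. The forecaster also suspected that some attraction among the aryl ring, the amide arm and the ring hydrogens was lost on twisting, offsetting part of the relief. Treating the distant benzylpiperidine amide as a spectator, the forecaster settled on values slightly below those of the bare ring.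

Now for what the calculation found. From the chair the ring moves to a twist-boat. The ring's puckering amplitude is 0.58 Å in the chair, 0.59 Å at the saddle point and 0.77 Å in the twist-boat. Energies are gas-phase electronic energy, measured from the first minimum. The climb takes a 9.8 kcal/mol barrier. The barrier rests on a single starting conformer. The second minimum sits 7.0 kcal/mol above the first, leaving 2.8 kcal/mol for the reverse step. The forecast of 10.0 kcal/mol for the barrier came out 0.2 kcal/mol too high. The guess of 5.0 kcal/mol for end minus start proved 2.0 kcal/mol too low. The potential approximates ωB97M-V/def2-TZVPD. Whether this chair is the lower of the two was not computed. The inverted chair lies beyond this step and was not computed.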